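`C1CCC([C:5](/[CH:3]=[CH:6]\[CH3:4])=[O:1])C1>>C1CCC(/[C:5](=[CH:3]/[CH:6]=[CH2:4])[OH:1])C1`

`COc1ccc([C:5](/[CH:3]=[CH:6]\[CH3:4])=[O:1])cc1>>COc1ccc(/[C:5](=[CH:3]/[CH:6]=[CH2:4])[OH:1])cc1`

As drawn, from left to right, either reaction is a [1,5] sigmatropic shift of hydrogen from a methyl group, cis to the carbonyl group, to the oxygen of an enone or enal, giving a dienol.

Both reactions run along the same stretch of atoms: the methyl carbon C4, the alkene carbons C6 and C3, the carbonyl carbon C5 and its oxygen O1. Each starting molecule is an enone, a ketone with C3 attached directly to C5. In both the hydrogen H4 travels from the methyl carbon to the oxygen: the H4-O1 bond forms and the H4-C4 bond breaks. Along the chain, C4-C6 rises to a double bond, C3-C5 rises to a double bond, C6-C3 drops to a single bond and C5-O1 drops to a single bond. Each product is a dienol with its new hydroxyl group on C5 and a methylene end at C4. One group is changed from one member to the other, and it sits on C5, an atom that makes and breaks no bond as drawn but stands next to O1, the atom that takes up H4. The cyclopentyl member has a saturated ring of five carbons. The 4-methoxyphenyl member has a benzene ring of six carbons, with a methoxy group on the ring carbon opposite the point of attachment.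

The numbers compared are electronic energies in the gas phase; gaps of 1.0 kcal/mol or less are left uncalled; either member's barrier starts from the reactant at its lowest located minimum; no structure is optimised anew for either level: the geometries are those of B3LYP-D3(BJ)/def2-SVP.

The cyclopentyl member's barrier stands at 31.4 kcal/mol and the 4-methoxyphenyl member's at 29.7 kcal/mol at M06-2X/def2-TZVP, a gap of 1.7 kcal/mol with the 4-methoxyphenyl member as the lower.

The cyclopentyl member comes to a barrier of 32.0 kcal/mol at ωB97M-V/def2-TZVP, the 4-methoxyphenyl member to one of 30.6 kcal/mol: the 4-methoxyphenyl member has the lower barrier, by 1.4 kcal/mol.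

With the change of level the cyclopentyl member's barrier moves by +0.6 kcal/mol and the 4-methoxyphenyl member's by +0.9 kcal/mol; the 4-methoxyphenyl member's barrier less the cyclopentyl member's makes a gap of -1.7 kcal/mol before the change and of -1.4 kcal/mol after, a move of 0.3 kcal/mol.

Among 199 counted pairs that 138 reactions of the class form, a single barrier moves by a median of 0.6 kcal/mol, the gap of a pair by a median of 0.2 kcal/mol, signs left aside; eight of ten gaps stay within 0.3 kcal/mol; of the 63 pairs whose gap is called at M06-2X/def2-TZVP, the order at ωB97M-V/def2-TZVP is the same in 56, the reverse in none and too close to call in 7; this pair is one of those counted.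

Turning to a further pair of the class, take the gap at M06-2X/def2-TZVP as the estimate of the gap at ωB97M-V/def2-TZVP, usually to within 0.3 kcal/mol; a barrier by itself moves by 0.6 kcal/mol in the median, at least twice as far as a gap (0.2 kcal/mol); how true either level is lies outside these numbers.

With 0.3 kcal/mol, the move of this pair's gap lies within the allowance of 0.3 kcal/mol; the pair's order holds: the 4-methoxyphenyl member has the lower barrier at M06-2X/def2-TZVP and at ωB97M-V/def2-TZVP.

How often such an estimate holds was counted on some computed cases of the class; for further cases it may hold less often.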